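`CS[C:2](=[S:1])[O:8][C:3](C)(C)[CH2:6]C(=O)C(F)(F)F`

One group changes, and I start with it. A trifluoroacetyl group stands on C6 in one member, a trifluoromethyl group on C6 in the other. Everything else in the two partners is the same. I write out the trifluoroacetyl reaction: `CS[C:2](=[S:1])[O:8][C:3](C)(C)[CH2:6]C(=O)C(F)(F)F>>CS[C:2]([SH:1])=[O:8].C[C:3](C)=[CH:6]C(=O)C(F)(F)F`. The trifluoromethyl member starts from `CSC(=S)OC(C)(C)CC(F)(F)F` and undergoes the same bond changes.

Now I read the bonds. H6 moves from C6 to S1. H6-S1 forms. H6-C6 breaks. C3-O8 breaks. O8-C2 rises to a double bond, C2-S1 drops to a single bond, and C6-C3 rises to a double bond. So one molecule splits into two. At the transition state the reacting atoms form a ring of six atoms: S1, C2, O8, C3, C6 and H6.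

Where does the change sit? C6 gives up H6 and ends double-bonded to C3. So the varied group sits directly on a reacting atom.

I have three questions. What does the swap do to the barrier? How far has each bond come in each member? What goes with the barrier in this pair?

Before any energy, I fix the terms. The level is ωB97M-V/def2-TZVP//B3LYP-D3(BJ)/def2-SVP in the gas phase, the energies are given in electronic energy and a barrier is counted from the reactant at its lowest located minimum, unless something else is named. Now the barrier. In the calculation, going from the trifluoromethyl member to the trifluoroacetyl member lowers the barrier in electronic energy above the reactant at its lowest located minimum at ωB97M-V/def2-TZVP//B3LYP-D3(BJ)/def2-SVP in the gas phase by 2.9 kcal/mol, from 36.1 kcal/mol to 33.2 kcal/mol.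

I look inside each transition state, one bond at a time. The bond orders are of Wiberg's kind, in the IAO basis, at B3LYP-D3(BJ)/def2-SVP. I begin with H6-C6, the bond on the changed atom itself. The share of its change in bond order that H6-C6 has made at the transition state of the trifluoroacetyl member, 47%, is larger than that at the transition state of the trifluoromethyl member, 40%. Next I step one atom along, from C6 to C3. The bond to check there is C3-O8. In the computed structures, the share of its change in bond order that C3-O8 has made at the transition state of the trifluoromethyl member, 77%, is larger than that at the transition state of the trifluoroacetyl member, 64%. Then I go with H6 over to S1. The new bond there is H6-S1. The share of its change in bond order that H6-S1 has made at the transition state of the trifluoroacetyl member, 42%, is larger than that at the transition state of the trifluoromethyl member, 36%.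

I want the mean of the three bonds as well. The mean share of their change in bond order that the three forming and breaking bonds have made at the transition state of the trifluoromethyl member, 51%, and that at the transition state of the trifluoroacetyl member, 51%, are about the same.

How do the bonds rank inside the trifluoromethyl member? C3-O8 is further along than H6-C6 at the transition state of the trifluoromethyl member, and C3-O8 is further along than H6-S1 at the transition state of the trifluoromethyl member. H6-C6 and H6-S1 are about equally far along at the transition state of the trifluoromethyl member.

How evenly do the bonds change? The synchronicity at the transition state of the trifluoroacetyl member, 0.87, is larger than that at the transition state of the trifluoromethyl member, 0.75. Where on the path does each transition state stand? The transition state is central in both members.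

Now the end of the step, with the two product molecules apart. By the calculation, the reaction energy in electronic energy between the separate, relaxed molecules of the two sides at ωB97M-V/def2-TZVP//B3LYP-D3(BJ)/def2-SVP in the gas phase for the trifluoroacetyl member, 7.8 kcal/mol, is lower than that for the trifluoromethyl member, 12.0 kcal/mol.

One question is left. Does the share of C3-O8 at the transition state go along with the barrier?

In this pair the lower barrier in electronic energy above the reactant at its lowest located minimum at ωB97M-V/def2-TZVP//B3LYP-D3(BJ)/def2-SVP in the gas phase goes with the smaller share of its change in bond order that C3-O8 has made at the transition state.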